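`C/[C:5]([OH:9])=[C:4](\N)[C:3](N)=O`

Student: What happens to the barrier of this fragmentation when the methyl group on C5 is replaced by an amino group?

Let us begin with what is drawn. The methyl member starts from `C/[C:5]([OH:9])=[C:4](\N)[C:3](N)=O`, the amino member from `N[C:3](=O)/[C:4](N)=[C:5](/N)[OH:9]`. In both, C5 carries the hydroxyl oxygen O9 and is doubly bonded to C4. C4 carries an amino group and the amide carbon C3. In the step, C3-O9 forms, C3-C4 breaks and C5-O9 breaks, and the reacting atoms C3, C4, C5 and O9 make a ring of four atoms at the transition state. The products are an alkyne, `C[C:5]#[C:4]N` or `N[C:5]#[C:4]N`, and `NC(=O)O`. The one group that varies sits directly on C5, an atom that gives up its bond to oxygen.

A forecaster who saw only the structures reasoned that O9 leaves C5 with its electrons, so that C5 should take on positive character on the way. It expected a nitrogen lone pair on C5 to spread that charge and to ease the departure of O9. It also thought that two donors on one carbon would compete, so that the bond to oxygen should already be weakened in the reactant. The forecaster judged that conjugation of the amino group with the amide carbonyl would steady the reactant somewhat, but it thought that this would be the weaker effect. A methyl group was expected to offer only weak donation. The forecaster therefore expected the amino member to have the lower barrier, by a clear margin.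

A word on conventions: what follows is electronic energy at ωB97M-V/def2-TZVP on geometries from B3LYP-D3(BJ)/def2-SVP in the gas phase wherever nothing else is named, with each barrier counted from the minimum at the reactant end of the path. On the ordering, the blind forecast that the amino member would have the lower barrier holds: the barrier in electronic energy above the minimum at the reactant end of the path at ωB97M-V/def2-TZVP//B3LYP-D3(BJ)/def2-SVP in the gas phase for the amino member, 90.3 kcal/mol, is lower than that for the methyl member, 96.0 kcal/mol. The blind forecast of 4.0 kcal/mol for the gap by which the amino member would lie below the other, both barriers taken in electronic energy above the minimum at the reactant end of the path at ωB97M-V/def2-TZVP//B3LYP-D3(BJ)/def2-SVP in the gas phase, came out 1.7 kcal/mol too small, which counts as a hit. Put from one member to the other, the barrier in electronic energy above the minimum at the reactant end of the path at ωB97M-V/def2-TZVP//B3LYP-D3(BJ)/def2-SVP in the gas phase of the amino member lies 5.7 kcal/mol below that of the methyl member.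

Now the two transition states, bond by bond; the bond orders are of Wiberg's kind, in the IAO basis, at B3LYP-D3(BJ)/def2-SVP. The varied group stands on C5. The bonds of O9 come up at once, and the two members are about the same in the mean share of their change in bond order that the three forming and breaking bonds have made, the share of its change in bond order that C3-O9 has made and the share of its change in bond order that C5-O9 has made, all at the transition state. That leaves C3-C4, where the share of its change in bond order that C3-C4 has made at the transition state of the methyl member, 46%, is larger than that at the transition state of the amino member, 31%. Within the methyl member, at the transition state of the methyl member, C5-O9 is further along than C3-C4, and at the transition state of the methyl member, C3-O9 is further along than C3-C4. Within the amino member, at the transition state of the amino member, C3-C4 is less advanced than C5-O9, and at the transition state of the amino member, C3-O9 is further along than C3-C4. As for how evenly the bonds change, the synchronicity at the transition state of the methyl member, 0.86, is larger than that at the transition state of the amino member, 0.76. At the far end of the step, the reaction energy in electronic energy between the minima at the two ends of the path at ωB97M-V/def2-TZVP//B3LYP-D3(BJ)/def2-SVP in the gas phase for the methyl member, 31.6 kcal/mol, is lower than that for the amino member, 44.4 kcal/mol.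

How does the share reached by C3-C4 go with the barrier in this pair?

In this pair the lower barrier in electronic energy above the minimum at the reactant end of the path at ωB97M-V/def2-TZVP//B3LYP-D3(BJ)/def2-SVP in the gas phase goes with the smaller share of its change in bond order that C3-C4 has made at the transition state.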